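Question: how high is the barrier of the step `[CH:3]#[N+:6][S-:7].C[C:9](C)=[CH:8]c1cccc(Cl)c1>>C[C:9]1(C)[S:7][N:6]=[CH:3][C@H:8]1c1cccc(Cl)c1`, how long are its two forming bonds at the transition state, and where on the path does that transition state stand?

The forecaster could see the two structures and was given the bonds that change; it could see no number from the calculation. The step drawn here, read from left to right, is a 1,3-dipolar cycloaddition of a nitrile sulfide to an alkene. Partner A is `[CH:3]#[N+:6][S-:7]`, which bears C3, N6 and S7, and partner B is `C[C:9](C)=[CH:8]c1cccc(Cl)c1`, which bears C8 and C9.

Start with what the drawing shows. C3 is the end carbon of partner A and carries one hydrogen, and S7 is the opposite end of the same chain. C8 bears the chlorinated aryl ring, and C9 bears two methyl groups. Two bonds form, C3-C8 and S7-C9. C3-N6 drops to a double bond and C8-C9 drops to a single bond. The product is a five-membered ring.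

The forecaster reasoned that the aryl group on C8 would help to delocalize any partial charge developing there, so C3-C8 should be fairly well developed at the transition state. It expected S7-C9 to remain long because C9 would be the more substituted and more electron-rich end and because sulfur would form long bonds, though it was probably mistaken to call C9 more electron-rich, since the methyl groups push π density towards C8. The forecaster judged that a reactive dipole and aryl conjugation should keep the barrier down, while the methyl groups and the aryl group should add cost as the ring closes. Counted from the complex of the two partners, that balance would give a definite figure. The forecaster reasoned that the step should be strongly exothermic, so the transition state should sit early on the path.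

Now the geometry. The path runs in one stage, and its saddle point carries a single imaginary frequency of 369i cm-1. The carbon end of the new ring comes out in the optimised structure with a C3-C8 distance of 2.21 Å at the transition state. The forecast of 2.22 Å for C3-C8 came out 0.01 Å too long, which counts as a hit.

The sulfur end has an S7-C9 distance of 2.86 Å. The forecast of 2.55 Å for S7-C9 came out 0.31 Å too short.

For comparison, the closed ring has a C3-C8 distance of 1.52 Å at the product end of the path and an S7-C9 distance of 1.88 Å. The motion across the saddle point divides as follows: C3-C8 makes up 81% of the stretching of the two forming bonds in the imaginary mode, and S7-C9 makes up 19% of the stretching of the two forming bonds in the imaginary mode.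

The next question is how far the bonds have come, and here by bond order is meant the Wiberg bond order in the IAO basis, by charge the IAO charge, at B3LYP-D3(BJ)/def2-SVP. The new bonds stand at a C3-C8 bond order of 0.29 at the transition state and an S7-C9 bond order of 0.22. The two multiple bonds of the partners show a C3-N6 bond order of 2.24 and a C8-C9 bond order of 1.54. In terms of progress, C3-C8 has made 30% of its change in bond order, and S7-C9 has made 24% of its change in bond order. The pair has a synchronicity of 0.89 at the transition state. On average the two forming bonds stand at 27% of their change in bond order at the transition state. On the position of the saddle point, the blind forecast that the transition state would be early holds: the saddle point is early.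

Electron flow between the partners comes next: partner B has given up 0.04 e of charge at the transition state, and partner A has taken up 0.04 e of charge at the transition state. At the sulfur end, S7 carries a charge of -0.10 e on S7 at the reactant end of the path and a charge of -0.03 e on S7 at the transition state.

That leaves the energy, and what follows is electronic energy at B3LYP-D3(BJ)/def2-TZVP on geometries from B3LYP-D3(BJ)/def2-SVP in the gas phase wherever nothing else is named, with each barrier counted from the complex of the two partners. The price of reshaping the partners is given by one comparison: the electronic distortion energy of partner A at B3LYP-D3(BJ)/def2-SVP in the gas phase, 14.9 kcal/mol, is larger than that of partner B, 7.8 kcal/mol. Set against that cost stands an electronic interaction energy of -17.6 kcal/mol between the two distorted partners at the transition state at B3LYP-D3(BJ)/def2-SVP in the gas phase. Across the whole step the calculation has a -34.6 kcal/mol reaction energy in electronic energy between the minima at the two ends of the path at B3LYP-D3(BJ)/def2-TZVP//B3LYP-D3(BJ)/def2-SVP in the gas phase. From the separated molecules the computed climb is a 5.2 kcal/mol barrier in electronic energy above the separated molecules at B3LYP-D3(BJ)/def2-SVP in the gas phase. The quantity the question asks for is a 14.1 kcal/mol barrier in electronic energy above the complex of the two partners at B3LYP-D3(BJ)/def2-TZVP//B3LYP-D3(BJ)/def2-SVP in the gas phase. The blind forecast of 16.0 kcal/mol for the barrier in electronic energy above the complex of the two partners at B3LYP-D3(BJ)/def2-TZVP//B3LYP-D3(BJ)/def2-SVP in the gas phase came out 1.9 kcal/mol too high, which counts as a hit. On the same geometries the more reliable ωB97M-V/def2-TZVP gives this step a barrier of 16.1 kcal/mol above the complex of the two partners and a reaction energy of -45.5 kcal/mol.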